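`N#CC[C@H]1C[C@H:8]2[CH:1]=[CH:9][C@@H:7]1[N:5]=[N:4]2`

Look at the bridge before anything else. N4 and N5 are joined by a double bond and span a six-membered carbon ring, N4 on C8 and N5 on C7. C8 also carries C1, C7 also carries C9, and C1 and C9 share the ring's carbon-carbon double bond. The two bridgeheads differ in their next neighbour: beside C8 stands a plain ring methylene, and beside C7 stands the ring carbon that holds the cyanomethyl group.

Here is the step as drawn: `N#CC[C@H]1C[C@H:8]2[CH:1]=[CH:9][C@@H:7]1[N:5]=[N:4]2>>N#CC[C@H]1C[CH:8]=[CH:1][CH:9]=[CH:7]1.[N:4]#[N:5]`. The step drawn here, read from left to right, is a retro-Diels-Alder loss of dinitrogen from the bridged adduct of an azine and an alkene or allene.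

Going by the drawing, two bonds break, C8-N4 and N5-C7. C8-C1 and C7-C9 each rise to a double bond, C9-C1 drops to a single bond, and the bridge leaves as dinitrogen, with N4-N5 drawn triple. The six-membered carbon ring stays and comes out as a cyclohexadiene that still holds the cyanomethyl group.

Anyone planning to handle this compound asks two things. How high is the barrier to losing the nitrogen? And how much does that number depend on the level of theory?

The saddle point and the minima on both sides were optimised at B3LYP-D3(BJ)/def2-SVP, and the other levels here are single points on those geometries. Unless the sentence names something else, read every energy as electronic energy at B3LYP-D3(BJ)/def2-SVP in the gas phase and every barrier as measured from the reactant at its lowest located minimum. For this loss of nitrogen the calculation finds a barrier of 6.6 kcal/mol above the reactant at its lowest located minimum, in electronic energy at B3LYP-D3(BJ)/def2-SVP in the gas phase. With the basis set changed and the functional kept, the step stands at a barrier of 5.2 kcal/mol above the reactant at its lowest located minimum, in electronic energy at B3LYP-D3(BJ)/def2-TZVP//B3LYP-D3(BJ)/def2-SVP in the gas phase. With the functional changed and the basis set kept, the same saddle point comes out at a barrier of 11.5 kcal/mol above the reactant at its lowest located minimum, in electronic energy at ωB97X-D/def2-SVP//B3LYP-D3(BJ)/def2-SVP in the gas phase.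

Now the two ends of the step, the bridged adduct on one side and the cyclohexadiene with dinitrogen on the other. The calculation has a reaction energy of -35.6 kcal/mol between the separate, relaxed molecules of the two sides, in electronic energy at B3LYP-D3(BJ)/def2-SVP in the gas phase. The change of basis set brings a reaction energy of -41.5 kcal/mol between the separate, relaxed molecules of the two sides, in electronic energy at B3LYP-D3(BJ)/def2-TZVP//B3LYP-D3(BJ)/def2-SVP in the gas phase. The change of functional brings a reaction energy of -33.8 kcal/mol between the separate, relaxed molecules of the two sides, in electronic energy at ωB97X-D/def2-SVP//B3LYP-D3(BJ)/def2-SVP in the gas phase.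

How far does each barrier lie from the one at the geometry's own level? Take the change of basis set: with B3LYP-D3(BJ)/def2-SVP as the reference, B3LYP-D3(BJ)/def2-TZVP//B3LYP-D3(BJ)/def2-SVP gives a barrier, counted from the reactant at its lowest located minimum, that is 1.4 kcal/mol lower, in electronic energy in the gas phase. Then the change of functional: with B3LYP-D3(BJ)/def2-SVP as the reference, ωB97X-D/def2-SVP//B3LYP-D3(BJ)/def2-SVP gives a barrier, counted from the reactant at its lowest located minimum, that is 4.9 kcal/mol higher, in electronic energy in the gas phase.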